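Let us start with what the drawing of `[H]/[N:8]=[C:4](\O)[CH2:9][CH:1]=O` tells us. C4 carries a hydroxyl group, is doubly bonded to N8, which bears one hydrogen, and is singly bonded to the methylene carbon C9. On the other side of C9 sits the aldehyde carbon C1 with its oxygen. Now we look at the product, `O=[CH:1][NH:8][C:4](O)=[CH2:9]`. The formyl group has left carbon and arrived on nitrogen. The bond C1-N8 forms and the bond C9-C1 breaks. In the drawn structures C9-C4 rises to a double bond, and C4-N8 drops to a single bond. The hydroxyl group on C4 and the hydrogen on N8 stay where they are.

We trace the atoms involved: C1, N8, C4, C9. At the saddle point the reacting atoms form a ring of four atoms. The saddle point and the minima on both sides of it are optimised at B3LYP-D3(BJ)/def2-SVP in the gas phase, and every other level we write up here is a single point on those structures.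

Two questions go on the board. How high is the barrier for moving the formyl group across? And how does that number differ once we keep the structures and change the level?

Before any energy, our convention: unless something else is named, an energy here is an electronic energy at B3LYP-D3(BJ)/def2-SVP in the gas phase, and a barrier is counted from the minimum at the reactant end of the path.

We take the shifts before the barriers themselves. For the sibling level, going from B3LYP-D3(BJ)/def2-SVP to B3LYP/def2-SVP//B3LYP-D3(BJ)/def2-SVP, in electronic energy in the gas phase, moves the barrier, counted from the minimum at the reactant end of the path, by 0.1 kcal/mol, which counts as about the same. For the remaining level, going from B3LYP-D3(BJ)/def2-SVP to ωB97M-V/def2-TZVP//B3LYP-D3(BJ)/def2-SVP, in electronic energy in the gas phase, raises the barrier, counted from the minimum at the reactant end of the path, by 2.4 kcal/mol.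

Now the barriers, in that same order of levels. The geometry's own level comes with a barrier of 39.6 kcal/mol in electronic energy above the minimum at the reactant end of the path at B3LYP-D3(BJ)/def2-SVP in the gas phase. Next to it we write a barrier of 39.4 kcal/mol in electronic energy above the minimum at the reactant end of the path at B3LYP/def2-SVP//B3LYP-D3(BJ)/def2-SVP in the gas phase. The last entry on the board is a barrier of 41.9 kcal/mol in electronic energy above the minimum at the reactant end of the path at ωB97M-V/def2-TZVP//B3LYP-D3(BJ)/def2-SVP in the gas phase.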